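`C[CH2:3][CH2:2][O:4][CH:7]=[O:5]`

Let us begin with the ring of six atoms in which the bonds change: H3, C3, C2, O4, C7 and O5, closed by the hydrogen as it passes from C3 to O5. We write the ester `C[CH2:3][CH2:2][O:4][CH:7]=[O:5]` on the board and follow the electrons around that ring. H3-O5 forms, H3-C3 breaks and C2-O4 breaks. C3-C2 rises to a double bond, O4-C7 rises to a double bond, and C7-O5 drops to a single bond.

Now we make one change. The group on O4 is propyl in the first member and 3,3-dimethylbutyl in the second, `CC(C)(C)[CH2:3][CH2:2][O:4][CH:7]=[O:5]`. Read along the chain from O4, and the two part company at C3: it carries a methyl group in the propyl member and a tert-butyl group in the other. The change therefore sits directly on a reacting atom, the carbon that gives up H3. What does this do to the barrier? And what does it do to the transition state?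

Before we name an energy, we fix the terms: the level is ωB97M-V/def2-TZVP//B3LYP-D3(BJ)/def2-SVP in the gas phase and the energies are given in electronic energy, unless something else is named; a barrier is counted from the reactant at its lowest located minimum. For the pair on the board, going from the propyl member to the 3,3-dimethylbutyl member lowers the barrier in electronic energy above the reactant at its lowest located minimum at ωB97M-V/def2-TZVP//B3LYP-D3(BJ)/def2-SVP in the gas phase by 1.9 kcal/mol, from 53.7 kcal/mol to 51.8 kcal/mol.

Now we go through the transition states bond by bond. The new group stands on C3, and H3-C3 is the bond to ask about. How long is it in each member? Then we move out along the ring: what of H3-O5, at the other end of the hydrogen's path, and of C2-O4, which starts at the neighbour of C3? How far have these three bonds come, and how evenly? One convention for that question: bond orders are Wiberg bond orders in the IAO basis, at B3LYP-D3(BJ)/def2-SVP. Side by side in the calculation, the two members are about the same in the H3-O5 distance, the H3-C3 distance, the C2-O4 distance, the mean share of their change in bond order that the three forming and breaking bonds have made and the synchronicity, all at the transition state.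

Where does each saddle point sit along its path? Here the calculation has a plain answer: the transition state is central in both members.

Then we look at where the step ends: the alkene `C=CC` or `C=CC(C)(C)C`, each beside `O=CO`. For these two ends, the reaction energy in electronic energy between the separate, relaxed molecules of the two sides at ωB97M-V/def2-TZVP//B3LYP-D3(BJ)/def2-SVP in the gas phase for the propyl member, 17.3 kcal/mol, and that for the 3,3-dimethylbutyl member, 16.7 kcal/mol, are about the same.

Back to the pair of barriers, now at the level of the geometries: the barrier in electronic energy above the reactant at its lowest located minimum at B3LYP-D3(BJ)/def2-SVP in the gas phase for the 3,3-dimethylbutyl member, 47.9 kcal/mol, is lower than that for the propyl member, 49.8 kcal/mol.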